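Notes to self on this one: start with what sits on the reacting atoms in `C/[C:9](N)=[N:7]\[CH:1](N)[NH:5]C>>C[C:9](N)(/[N:7]=[CH:1]/N)[NH:5]C`. The steps classed with this one are steps that start from one molecule, taken from a public data set and computed anew; they share one pattern of bonds with it: a carbon-nitrogen bond forms, a carbon-nitrogen bond breaks, a carbon-nitrogen single bond becomes a double bond and a carbon-nitrogen double bond becomes a single bond. The sorting looks at the changing bonds and at which of them share an atom, at nothing beyond in the molecule; the members hold up to 10 non-hydrogen atoms.

Reactant first. It is an open chain with no formal charges. C9 carries a methyl group and an amino group and has its double bond to N7, which makes that end an amidine. N7 has a single bond on to C1. C1 carries one hydrogen, an amino group and N5, so three nitrogens sit on C1. N5 carries one hydrogen and a methyl group, which makes it the nitrogen of a methylamino group. Four atoms take part, and N7 is the atom they share: C1 and C9 are both bonded to it. N5-C9 forms and C1-N5 breaks, so the methylamino group changes carbon, from C1 to C9. C9-N7 drops to a single bond, and C1-N7 rises to a double bond. At the saddle point C1, N5, C9 and N7 form a ring of four atoms. In the product, C9 now bears the methyl group, the amino group, N5 and N7, all by single bonds. C1 now bears its hydrogen, its amino group and the double bond to N7, which makes the amidine end a new one.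

The two barriers are taken from the minimum at the reactant end of the path; one level serves throughout, B3LYP-D3(BJ)/def2-SVP in the gas phase, for geometries and harmonic frequencies too; in this class one molecule passes through the saddle point. The energy that vibrations keep at absolute zero, the zero-point energy, differs between starting point and saddle point: that difference is added to the electronic barrier. This step's barrier is 48.6 kcal/mol in electronic energy and 46.5 kcal/mol with zero-point energy: a correction of -2.1 kcal/mol. 99 steps of the class are counted: their median correction is -1.6 kcal/mol, and four of five run from -2.5 kcal/mol to -0.8 kcal/mol; this step's correction lies inside that range. To estimate a further step of this class, take 1.6 kcal/mol off its electronic barrier and expect to be within 0.9 kcal/mol, as for at least four in five counted steps. What the median correction gives here, 47.0 kcal/mol, misses the computed 46.5 kcal/mol by 0.5 kcal/mol: inside the margin.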